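The forecaster could see two drawn structures and the list of bonds that change. It could see neither an energy nor a geometry of the saddle point. The reactant is `C=C(C)N([NH-])N=[NH2+]`, the product `[H]/N=N/N(N)C(=C)C`, and with labels on the reacting atoms the step reads `C=[C:5](C)[N:6]([N:3]=[NH2+])[NH-:4]>>[H]/[N:4]=[N:6]/[N:3](N)[C:5](=C)C`.

What do the drawings say? In the reactant C5, the central carbon of the isopropenyl group, is bonded to N6. N6 also carries N4, drawn with a negative formal charge, and N3, which is doubly bonded to a terminal nitrogen drawn with a positive formal charge. In the product the isopropenyl group stands on N3, the terminal nitrogen is an amino group, and no formal charge is left. N3-C5 forms, C5-N6 breaks, N6-N4 rises to a double bond, and the bond from N3 to the terminal nitrogen drops to a single bond. The reacting atoms make a ring of three at the transition state.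

How high would the barrier be? The forecaster reasoned that both formal charges would be quenched in one motion, so the product should be much more stable than the reactant. It thought that the pi system on the migrating carbon could interact with both nitrogens at once. The forecaster concluded that these two points should give an easy shift.

Where would the saddle point lie? The forecaster argued that a step releasing so much energy should have an early transition state. It expected the breaking bond to be stretched only somewhat and the forming bond to be still long. The forecaster pictured the bridging carbon leaning toward the nitrogen of its origin, and it reasoned that neither distance could become very large since the two nitrogens are directly bonded.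

Now the geometry. The optimised reactant has a C5-N6 distance of 1.45 Å at the reactant end of the path. At the saddle point the same bond appears with a C5-N6 distance of 1.77 Å at the transition state. The forecast of 1.80 Å for C5-N6 came out 0.03 Å too long, which counts as a hit.

The other side of the ring comes next. The new contact shows an N3-C5 distance of 1.87 Å, and the path ends with an N3-C5 distance of 1.41 Å at the product end of the path. On this distance, the blind forecast of 2.10 Å for N3-C5 at the transition state came out 0.23 Å too long.

How does the molecule move across the top? The saddle point has a single imaginary frequency of 486i cm-1. Within that motion, of the stretching of the two forming and breaking bonds in the imaginary mode, C5-N6 makes up 69%.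

How far have the bonds come? A word on conventions: charges are IAO charges and bond orders are Wiberg bond orders in the IAO basis, at B3LYP-D3(BJ)/def2-SVP. The bridging carbon is tied to its two neighbours by a C5-N6 bond order of 0.49 at the transition state and an N3-C5 bond order of 0.40. Beside them stands an N6-N4 bond order of 1.48. In terms of progress, C5-N6 stands at 50% of its change in bond order, and N3-C5 stands at 37% of its change in bond order. Over both, the two forming and breaking bonds have made 43% of their change in bond order on average. As for the course of the path, the path has a single stage. Concerning the place of the saddle point, the blind forecast that the transition state would be early does not hold: the transition state is central.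

What remains is the energy. The convention is this: unless something else is named, an energy here is an electronic energy at ωB97M-V/def2-TZVP on geometries from B3LYP-D3(BJ)/def2-SVP in the gas phase, and a barrier is counted from the minimum at the reactant end of the path. Between its two ends the step has a reaction energy of -10.9 kcal/mol in electronic energy between the minima at the two ends of the path at ωB97M-V/def2-TZVP//B3LYP-D3(BJ)/def2-SVP in the gas phase. Two other functionals can be asked about the climb. One yields a 41.8 kcal/mol barrier in electronic energy above the minimum at the reactant end of the path at B3LYP-D3(BJ)/def2-SVP in the gas phase. Another yields a 40.7 kcal/mol barrier in electronic energy above the minimum at the reactant end of the path at M06-2X/def2-TZVP//B3LYP-D3(BJ)/def2-SVP in the gas phase. The calculation finds a 40.5 kcal/mol barrier in electronic energy above the minimum at the reactant end of the path at ωB97M-V/def2-TZVP//B3LYP-D3(BJ)/def2-SVP in the gas phase. The blind forecast of 14.0 kcal/mol for the barrier in electronic energy above the minimum at the reactant end of the path at ωB97M-V/def2-TZVP//B3LYP-D3(BJ)/def2-SVP in the gas phase came out 26.5 kcal/mol too low.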